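Look at what you can see around the reacting atoms. On the left, `C[C:4](C)=[O+:2][O-:3]` carries two methyl groups on C4, and `Fc1cc(F)cc(CC[SH:8])c1` has a two-carbon chain on S8 that ends at a benzene ring with two fluorine atoms; on the right stands `C[C:4](C)([O:2][OH:3])[S:8]CCc1cc(F)cc(F)c1`.

The step drawn here, read from left to right, is an addition of the S-H bond of a single thiol molecule across a carbonyl oxide, computed in the gas phase.

What is each molecule on the left? In the carbonyl oxide you can follow three atoms in a row, C4, O2 and O3. C4 is double-bonded to O2, O2 bears the formal positive charge and O3 the formal negative one. Beyond O2, C4 carries only its two methyl groups, so it has no hydrogen. In the thiol, S8 carries H8 and the methylene end of the chain, and on the ring both fluorine atoms stand meta to that chain.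

And the right side? You now have one molecule, with no formal charges drawn. Which bonds are new? C4-S8 is a new bond, joining the carbon of the carbonyl oxide to the sulfur of the thiol. O3-H8 is the other new bond. Which bond is gone? S8-H8 breaks, and H8 passes from S8 to O3, the end oxygen of the three-atom row. C4-O2 drops to a single bond. What does C4 carry in the product? It has four groups: two methyl groups, S8 and O2. S8 sits between C4 and the chain. O2 links C4 to O3, and O3 carries the former H8: a hydroperoxy group on C4.

The comparison is of electronic energies in the gas phase; reaction energies are differences between the separate, relaxed molecules of the two sides; the geometries come from B3LYP-D3(BJ)/def2-SVP and stay the same at both levels. This step's reaction energy reads -44.6 kcal/mol at M06-2X/def2-TZVP and -43.8 kcal/mol at ωB97M-V/def2-TZVP; the shift is +0.8 kcal/mol. Among the 92 steps counted for this class, the median shift is +0.9 kcal/mol, with eight of ten between +0.7 kcal/mol and +1.2 kcal/mol; this step, one of those counted, lies inside that span. On a further step of the class, the reaction energy at ωB97M-V/def2-TZVP is estimated as the one at M06-2X/def2-TZVP plus 0.9 kcal/mol, allowing 0.3 kcal/mol, that span's farthest reach from its median; the margin is on the shift between the two levels alone, not on how accurate either level is. Worked on this step, -44.6 kcal/mol plus 0.9 kcal/mol makes -43.7 kcal/mol, against -43.8 kcal/mol at ωB97M-V/def2-TZVP, a gap of 0.1 kcal/mol, inside the margin; if the 0.9 kcal/mol is left out, the gap comes to 0.8 kcal/mol.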